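Start with me at the reactant end of the path, and look at the two molecules on the left of this reaction: `Cl[C:4]#[N+:2][N-:5]c1ccccc1.CCC[CH:1]=[CH2:3]>>CCC[C@@H:1]1[C:4](Cl)=[N:2][N:5](c2ccccc2)[CH2:3]1`.

The step drawn here, read from left to right, is a 1,3-dipolar cycloaddition of a nitrile imine to an alkene.

Take `Cl[C:4]#[N+:2][N-:5]c1ccccc1` and walk along its chain. C4 carries the chlorine, N2 stands in the middle with a formal positive charge, and N5 carries the phenyl ring and a formal negative charge. You see C4-N2 drawn as a triple bond and N2-N5 drawn as a single bond. Now take `[CH2:3]=[CH:1]CCC`. Here C1 and C3 are joined by a double bond; C1 carries the propyl chain, and C3 is the methylene end.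

Turn to the right-hand side and you find a five-membered ring made of C1, C4, N2, N5 and C3. The ring takes three atoms from one molecule and two from the other. Two bonds form, C4-C1 and N5-C3, so you can see which end meets which: C1 goes to the chlorine-bearing carbon, and C3 goes to the nitrogen with the phenyl ring. C1-C3 drops to a single bond. In the ring, C4-N2 is drawn as a double bond, and N2 and N5 carry no formal charge. The chlorine remains on C4, and the propyl chain remains on C1.

Now for the calculation. For the energies ahead, unless something else is named, an energy here is an electronic energy at B3LYP-D3(BJ)/def2-SVP in the gas phase and a barrier is counted from the complex of the two partners. Charges are IAO charges and bond orders are Wiberg bond orders in the IAO basis.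

Where do C4-C1 and N5-C3 stand as you go along the path? 25% into the stretch of the path in which the bonds change, the electronic energy at B3LYP-D3(BJ)/def2-SVP in the gas phase stands at 4.8 kcal/mol above the complex of the two partners; C4-C1 is 2.48 Å long (bond order 0.14), N5-C3 is 2.61 Å long (0.12).

Where does the transition state lie? The transition state comes at 31% of the stretch of the path in which the bonds change.

How high does it stand? The computed profile has a barrier of 5.0 kcal/mol above the complex of the two partners, in electronic energy at B3LYP-D3(BJ)/def2-SVP in the gas phase. Beside it goes a barrier of 8.0 kcal/mol above the complex of the two partners, in electronic energy at ωB97M-V/def2-TZVP//B3LYP-D3(BJ)/def2-SVP in the gas phase.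

How far have the forming bonds come at that saddle point? At the transition state the two forming bonds stand, on average, at 17% of their change in bond order; under 40% counts as early and over 60% as late, so it is early; the per cent of the stretch measures something else, the place on the way. The path runs in two stages through a single transition state, with no minimum between them.

And what do C4-C1 and N5-C3 look like beyond the transition state? 97% into the stretch of the path in which the bonds change, the electronic energy at B3LYP-D3(BJ)/def2-SVP in the gas phase stands at 43.3 kcal/mol below the complex of the two partners; C4-C1 is 1.58 Å long (bond order 0.95), N5-C3 is 1.68 Å long (0.88).

Mind you, the point at 97% of that stretch is not the path's end: its energy stands 23.3 kcal/mol above the minimum at the product end of the path. The calculation gives a -66.6 kcal/mol reaction energy between the minima at the two ends of the path, in electronic energy at B3LYP-D3(BJ)/def2-SVP in the gas phase.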